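How does this three-membered ring open, and how high is the barrier of the step?

Start with the groups on the reacting atoms in `C[C:9]1([O:5]N)[O:1][CH:6]1N>>C[C:9](=[O:1])[CH:6](N)[O:5]N`: C9 carries a methyl group and O5, O5 in turn carries an amino group, and C6 carries a hydrogen and an amino group. A class means here the same pattern of bonds that form, break or change their order, between the same elements; its members are steps of two public data sets, computed anew.

The reactant is an epoxide. C9, C6 and O1 make up its three-membered ring, so C9 is a ring carbon with two oxygens on it, the ring oxygen O1 and the side-chain oxygen O5, while C6 is a ring carbon with one oxygen and one nitrogen on it. The carbon-carbon bond between the two ring atoms stands in both structures, and so does the oxygen-nitrogen bond of the side group. The methyl group on C9 and the amino group and hydrogen on C6 stay where they are.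

Now the bonds that change. C6-O1 breaks, which opens the ring. C9-O5 breaks, which takes the side group off C9. C6-O5 forms, which places that group on the neighbouring carbon. C9-O1 rises to a double bond. No hydrogen moves in this step, and no bond to a nitrogen or to the methyl group changes. At the saddle point the reacting atoms form a ring of four atoms.

What is new in the product is a ketone carbonyl, C9 with O1, and a carbon, C6, that bears both the amino group and O5.

Geometries from B3LYP-D3(BJ)/def2-SVP; on them electronic energies in the gas phase, barriers from the minimum at the reactant end of the path. This step's barrier is 23.5 kcal/mol at B3LYP/def2-SVP and 22.7 kcal/mol at B3LYP-D3(BJ)/def2-SVP: it moves by -0.8 kcal/mol. Eight of ten of the 112 steps of its class computed alike show a move between -1.5 kcal/mol and -0.1 kcal/mol, with a median of -0.7 kcal/mol: this step lies inside that span. For a next step of this class computed alike: add the class's median to the barrier at B3LYP/def2-SVP and allow for 0.8 kcal/mol: in eight of ten or more of these steps the sum lay that near the barrier at B3LYP-D3(BJ)/def2-SVP. For this step the sum is 22.8 kcal/mol and the barrier at B3LYP-D3(BJ)/def2-SVP 22.7 kcal/mol: 0.1 kcal/mol apart, within the allowance; taken as it is, the barrier at B3LYP/def2-SVP misses that at B3LYP-D3(BJ)/def2-SVP by 0.8 kcal/mol; this step is itself among the 112 steps counted.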